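`CN1[CH2:7][C:8]([Si](C)(C)C)=[C:9](C)[CH2:6]1>>Cn1[cH:7][c:8]([Si](C)(C)C)[c:9](C)[cH:6]1.[H][H]`

`CC(C)[C:8]1=[C:9](C)[CH2:6]N(C)[CH2:7]1>>CC(C)[c:8]1[c:9](C)[cH:6]n(C)[cH:7]1.[H][H]`

One class holds both reactions shown: taken from left to right as drawn, either one is a loss of dihydrogen from a five-membered ring (a 1,4-elimination across the ring).

One group is swapped between the two starting rings: the trimethylsilyl member carries a trimethylsilyl group on C8 where the isopropyl member carries an isopropyl group. On the left-hand side of each reaction stands a single molecule, a five-membered ring of one nitrogen and four carbons. C7 and C6 are its two methylene carbons, both bonded to the nitrogen, and a double bond joins C8 and C9. On the right-hand side stand two molecules: a pyrrole ring and dihydrogen. The new bond, H7-H6, joins one hydrogen taken from C7 to one taken from C6. H7-C7 and C6-H6 break, which leaves one hydrogen on each of those two carbons. Within the ring, C7-C8 and C9-C6 gain double-bond character, and C8-C9 drops to a single bond. The changed group sits on C8 on both sides of both reactions. C8 is an atom whose ring bonds change, and it stands next to C7, which gives up H7. C9 stands between C8 and C6, which gives up H6.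

Neither kind of energy has structures of its own: structures and harmonic frequencies are those of B3LYP-D3(BJ)/def2-SVP; either member's reaction energy is a difference between the separate, relaxed molecules of the two sides: right-hand side less left-hand side; the reaction energies compared come from the single level B3LYP-D3(BJ)/def2-SVP, for the gas phase; a difference of 1.0 kcal/mol or less is too close to call; above that, the lower reaction energy is the more negative or less positive one; the zero-point-corrected energy of a molecule is its electronic energy together with what its harmonic vibrations hold at absolute zero.

In electronic energy, 3.9 kcal/mol is computed as the reaction energy of the trimethylsilyl member, 6.8 kcal/mol as that of the isopropyl member: a difference of 2.9 kcal/mol, and the trimethylsilyl member lies lower.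

In the zero-point-corrected energy the reaction energy of the trimethylsilyl member is -3.6 kcal/mol and that of the isopropyl member -0.9 kcal/mol; the difference comes to 2.7 kcal/mol, and the lower value belongs to the trimethylsilyl member.

Run the isopropyl member's reaction forwards and the trimethylsilyl member's backwards, on paper: the energy of that exchange is the isopropyl member's reaction energy less the trimethylsilyl member's.

From electronic energy to the zero-point-corrected energy, -7.5 kcal/mol is the shift of the trimethylsilyl member's reaction energy and -7.7 kcal/mol that of the isopropyl member's; that takes the difference from +2.9 kcal/mol to +2.7 kcal/mol: a change of 0.2 kcal/mol.

Within the class (213 counted pairs from 178 reactions), by size, reaction energies shift by 7.7 kcal/mol in the median and differences change by 0.1 kcal/mol; eight in ten differences change by no more than 0.1 kcal/mol; 88 pairs can be ranked in electronic energy, and in the zero-point-corrected energy the ranking is unchanged in 80, reversed in none and lost, as too close, in 8; this pair is part of that count.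

In the case of one more pair from this class, estimate the difference in the zero-point-corrected energy by the one in electronic energy; eight times out of ten the two lie within 0.1 kcal/mol; the ranking is kept in 80 of 88 ranked pairs; single reaction energies are shifted at least twice as much, 7.7 kcal/mol against 0.1 kcal/mol in the median; agreement between the two settings is counted; the accuracy of the harmonic treatment is a separate matter.

This pair's own difference changes by 0.2 kcal/mol between the two settings, outside the rule's 0.1 kcal/mol; in electronic energy as in the zero-point-corrected energy, the lower reaction energy belongs to the trimethylsilyl member.

How often such an estimate holds was counted on some computed cases of the class; for further cases it may hold less often.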